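Which bonds have to be made and broken, between which labelled atoms, in `C1CC1[N+:9](=[CH2:5])[O-:7].C[N:4]=[CH2:1]>>C[N:4]1[CH2:5][N:9](C2CC2)[O:7][CH2:1]1`, and what barrier does the step carry?

The step drawn here, read from left to right, is a 1,3-dipolar cycloaddition of a nitrone to an imine.

C5-N4 and O7-C1 have to be made, and no bond has to break outright: C5-N9 drops to a single bond, and N4-C1 drops to a single bond. The nitrone is the molecule in which N9 bears a formal positive charge, a cyclopropyl group and O7, which bears a formal negative charge, with C5 as a methylene end double-bonded to N9. The imine has a methyl group on N4 and C1 as a methylene end double-bonded to N4. The product is a neutral saturated ring of five atoms, N4, C5, N9, O7 and C1 in that order, with the methyl group on N4 and the cyclopropyl group on N9. The transition state is endo.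

A barrier is counted from the separated molecules; all barriers rest on electronic energies from B3LYP-D3(BJ)/def2-SVP; every structure stays as optimised in the gas phase; a solvent model changes the energy alone. For this step a barrier of 8.9 kcal/mol in a conductor-like polarizable continuum model of acetonitrile stands beside one of 7.6 kcal/mol in the SMD (solvation model based on density) continuum model of acetonitrile; that makes a shift of -1.3 kcal/mol. Across the 65 steps counted in this class, the barrier shifts by a median of -1.1 kcal/mol, in eight of ten steps by -1.7 kcal/mol to -0.6 kcal/mol; this step belongs to those counted and lies within that span. If a further step of this class is in question, take 1.1 kcal/mol off its barrier in the conductor-like model of acetonitrile to estimate the one in the SMD model of acetonitrile, in most cases within 0.6 kcal/mol, the span's greatest distance from the median; the margin is on the shift alone, not on how true either model is; more than half of the median shift is margin here (0.6 kcal/mol of 1.1 kcal/mol): the direction carries to a further step, the size much less so. This step's barrier by the rule is 8.9 kcal/mol less 1.1 kcal/mol, which is 7.8 kcal/mol; the calculation in the SMD model of acetonitrile gives 7.6 kcal/mol; the two lie 0.2 kcal/mol apart, inside the margin; the barrier in the conductor-like model of acetonitrile, left as it is, lies 1.3 kcal/mol from the value computed in the SMD model of acetonitrile.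

How often such an estimate holds was counted on some computed cases of the class; for further cases it may hold less often.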